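Both reactants, `Fc1cc(F)cc([C:2]2=[CH:9][C@H:8]3[CH:7]=[CH:4][C@@H:3]2O3)c1` and `CCO[C:2]1=[CH:9][C@H:8]2[CH:7]=[CH:4][C@@H:3]1O2`, are built on the same bicycle: an oxygen atom bridges C3 and C8, one double bond joins C4 and C7, and the other joins C2 and C9. C9 carries one hydrogen. C2 carries the group that varies: 3,5-difluorophenyl in one member, ethoxy in the other. C8-C9 and C3-C2 break in the same step, C2-C9 rises to a triple bond, and the rest of the ring system leaves as furan. Each group sits on C2, an atom that loses its bond to C3 and keeps its bond to C9.

What should the group do to the barrier? From these structures one would expect the ethoxy oxygen to stabilise the reactant through a lone pair on the double bond. The forecaster reasoned that the same oxygen would donate less well into a triple bond, and that the ethoxy fragmentation would be more uphill. It expected a product-like transition state, so that this penalty would reach the barrier. The 3,5-difluorophenyl group should conjugate comparably with the double and the triple bond, and it should leave the product unpenalised. The forecaster concluded that the 3,5-difluorophenyl member would have the lower barrier, and it guessed how wide the gap would be.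

The level is ωB97M-V/def2-TZVP//B3LYP-D3(BJ)/def2-SVP in the gas phase and the energies are given in electronic energy, unless something else is named; a barrier is counted from the reactant at its lowest located minimum. The blind forecast that the 3,5-difluorophenyl member would have the lower barrier holds: the barrier in electronic energy above the reactant at its lowest located minimum at ωB97M-V/def2-TZVP//B3LYP-D3(BJ)/def2-SVP in the gas phase for the ethoxy member, 48.5 kcal/mol, is higher than that for the 3,5-difluorophenyl member, 41.5 kcal/mol. Put as one figure, the barrier in electronic energy above the reactant at its lowest located minimum at ωB97M-V/def2-TZVP//B3LYP-D3(BJ)/def2-SVP in the gas phase of the ethoxy member lies 7.0 kcal/mol above that of the 3,5-difluorophenyl member. On the width of that gap, the blind forecast of 3.0 kcal/mol for the gap by which the 3,5-difluorophenyl member would lie below the other, both barriers taken in electronic energy above the reactant at its lowest located minimum at ωB97M-V/def2-TZVP//B3LYP-D3(BJ)/def2-SVP in the gas phase, came out 4.0 kcal/mol too small.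

How far have the two breaking bonds come at the saddle point? Bond orders are Wiberg bond orders in the IAO basis and charges are IAO charges, at B3LYP-D3(BJ)/def2-SVP. The two members are about the same in the mean share of their change in bond order that the two breaking bonds have made, the charge on C8 and the charge on C3, all at the transition state. Between the two bonds of the aryl compound, at the transition state of the 3,5-difluorophenyl member, C8-C9 is less advanced than C3-C2.

How evenly do the bonds change in each member? The synchronicity at the transition state of the 3,5-difluorophenyl member, 0.80, is smaller than that at the transition state of the ethoxy member, 0.94.

Where does each step end, once the fragments have separated? The reaction energy in electronic energy between the separate, relaxed molecules of the two sides at ωB97M-V/def2-TZVP//B3LYP-D3(BJ)/def2-SVP in the gas phase for the 3,5-difluorophenyl member, 14.9 kcal/mol, is lower than that for the ethoxy member, 23.3 kcal/mol.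

What charge does C2 carry, the atom that bears the group? The charge on C2 at the transition state of the 3,5-difluorophenyl member, -0.06 e, is more negative than that at the transition state of the ethoxy member, 0.13 e.

And what charge does C9 carry, at the other end of C2-C9? The charge on C9 at the transition state of the ethoxy member, -0.36 e, is more negative than that at the transition state of the 3,5-difluorophenyl member, -0.20 e.

Does the charge on C9 at the transition state go along with the barrier here?

In this pair the lower barrier in electronic energy above the reactant at its lowest located minimum at ωB97M-V/def2-TZVP//B3LYP-D3(BJ)/def2-SVP in the gas phase goes with the less negative charge on C9 at the transition state.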